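Question: in the reaction `Br[c:9]1[cH:6][cH:8]o[cH:1]1.C1CC1[CH:2]=[O:5]>>Br[C:9]1=[CH:6][C@H:8]2O[C@@H:1]1[C@H:2](C1CC1)[O:5]2`, does the charge on the carbonyl carbon of the aldehyde change more than that of any other reacting atom on the way to the transition state?

Answer. A furan with bromine at a ring carbon next to an oxygen-bound carbon meets an aldehyde that bears a cyclopropyl group. The two bonds C1-C2 and C8-O5 form, and a bicyclic acetal with two oxygen bridges results. The reacting atoms form a ring of six atoms at the exo transition state. In the calculation the reactant end of the path is one complex in which the two partners lie side by side.

The IAO charges on the labelled atoms, at B3LYP-D3(BJ)/def2-SVP, in e, each at the reactant end of the path, at the transition state and at the product end: C1 0.00, 0.03, 0.06; C9 -0.13, -0.07, -0.09; C6 -0.21, -0.18, -0.19; C8 0.04, 0.18, 0.26; C2 0.27, 0.14, 0.08; O5 -0.39, -0.49, -0.41.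

C2 is the carbonyl carbon, placed between the cyclopropyl ring and O5, and among the labelled atoms C2 has become more negative by 0.13 e on the way to the transition state, more than any other. C8 is the furan carbon beside the ring oxygen on the side remote from bromine, the one that bonds to the carbonyl oxygen, and on the way to the transition state C8 has become more positive by 0.14 e: the largest such shift among the labelled atoms.

Once more in the order reactant end of the path, transition state, product end, the bonds that change have these Wiberg orders (IAO basis, at B3LYP-D3(BJ)/def2-SVP): C1-C2 0.01, 0.59, 0.93; C8-O5 0.00, 0.38, 0.92; C9-C6 1.24, 1.57, 1.85; C1-C9 1.58, 1.17, 0.98; C6-C8 1.63, 1.24, 0.96; C2-O5 1.88, 1.33, 0.94.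

C1 is the furan carbon that lies between the ring oxygen and the bromine-bearing C9, and it bonds to the carbonyl carbon; of the bonds that form or break, C1-C2, which forms, has come furthest at the transition state, 63% of its change in bond order, and C8-O5, which forms, least, 41%. In the mode that belongs to the single imaginary frequency of 527i cm-1 at the transition state, C1-C2 has the largest share of the stretching of the two forming bonds: 59%. Added up over the changing bonds that end at one atom, the Wiberg orders at the reactant end of the path, at the transition state and at the product end come to: C2 (C1-C2 and C2-O5): 1.89, 1.92, 1.87, the same within 0.10 at all three; C8 (C8-O5 and C6-C8): 1.63, 1.62, 1.88, at the transition state neither lowest nor highest by as much as 0.10.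

For the addition of the carbonyl group across the two oxygen-bound carbons of the furan the calculation finds a barrier of 26.5 kcal/mol in electronic energy above the separated molecules at ωB97M-V/def2-TZVP//B3LYP-D3(BJ)/def2-SVP in the gas phase.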